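What has to be made and broken in `O=[c:1]1[o:4][n:7][c:5](-[c:8]2cccc(F)c2)[o:2]1>>O=[C:1]=[O:4].Fc1ccc[c:8]([N:7]=[C:5]=[O:2])c1`?

The step drawn here, read from left to right, is a loss of carbon dioxide from a dioxazolone to an isocyanate (the Lossen type).

Let us take it atom by atom. C8-N7 is the one new bond on the product side, and three bonds are gone: C8-C5, N7-O4 and C1-O2. The reactant is a five-membered ring of two carbons, two oxygens and one nitrogen. Read round it: C1 carries a carbonyl oxygen outside the ring and is bonded to O4 and O2, O4 is bonded to N7, N7 to C5, and C5 to O2. None of these five ring atoms bears a hydrogen. The aryl group on C5 is a benzene ring joined through C8, with a fluorine meta to C8. The product side holds two separate molecules, and neither they nor the reactant carry a formal charge. One is carbon dioxide, built from C1, O4 and the carbonyl oxygen, and here O4-C1 rises to a double bond. The other is the aryl isocyanate. In it C8 passes from C5 to N7, the aryl ring stands on nitrogen, and C5 lies between N7 and O2. C5-O2 rises to a double bond.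

Both levels are run on one set of geometries, from B3LYP-D3(BJ)/def2-SVP; a reaction energy is the difference between the separate, relaxed molecules of the two sides; the energies are electronic, in the gas phase.

This step's reaction energy reads -41.6 kcal/mol at B3LYP-D3(BJ)/def2-SVP and -38.6 kcal/mol at ωB97M-V/def2-TZVP; the shift is +3.0 kcal/mol.

Over 256 counted steps of this class, the median shift is +3.1 kcal/mol and eight of ten fall between +2.8 kcal/mol and +3.5 kcal/mol; this step, one of those counted, lies inside that span.

As to a further step of the class, add 3.1 kcal/mol to the value at B3LYP-D3(BJ)/def2-SVP, and the result estimates that step's reaction energy at ωB97M-V/def2-TZVP, usually to within 0.4 kcal/mol (how far that span reaches from its median); such a margin covers the move from one level to the other and says nothing of the error left at the second.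

This step by the rule: -41.6 kcal/mol plus 3.1 kcal/mol comes to -38.5 kcal/mol, where ωB97M-V/def2-TZVP gives -38.6 kcal/mol, 0.1 kcal/mol away, inside the margin.

How often such an estimate holds was counted on some computed cases of the class; for further cases it may hold less often.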